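`c1ccc(O/[CH:6]=[CH:9]/[O:2][CH2:4][C:7]#[CH:3])cc1>>c1ccc(O[C@@H:6]([CH:3]=[C:7]=[CH2:4])[CH:9]=[O:2])cc1`

`N#Cc1cccc(/[CH:6]=[CH:9]/[O:2][CH2:4][C:7]#[CH:3])c1>>N#Cc1cccc([C@@H:6]([CH:3]=[C:7]=[CH2:4])[CH:9]=[O:2])c1`

Each of the two reactions drawn here, read from left to right, is a propargyl Claisen-type [3,3]-sigmatropic rearrangement to an allene.

One change separates the two drawings: the group on C6. In the phenoxy member it is a phenoxy group, bonded to C6 through its oxygen; in the 3-cyanophenyl member it is a benzene ring bonded to C6 through a ring carbon, with the cyano group meta to that carbon. C6 is itself a reacting atom that gains a bond, so the varied group sits directly on one end of the new bond, while the cyano group stands out on the ring, away from the reacting atoms. Each reactant is an ether of an enol. O2 joins the alkene carbon C9 to the propargyl chain C4, C7, C3, and C3 is the alkyne carbon bearing a hydrogen. C6 is the other alkene carbon, double-bonded to C9. Both reactions change the same bonds. C6-C3 forms and O2-C4 breaks, in a ring of six reacting atoms: C6, C9, O2, C4, C7, C3. In the same step C9-O2 rises to a double bond, C6-C9 drops to a single bond, C4-C7 rises to a double bond, and the C7-C3 triple bond becomes a double bond. Each product is an aldehyde, with C9 as its carbonyl carbon and O2 as its oxygen. Its neighbour C6 now holds a hydrogen, the varied group and the allene C3, C7, C4, with C4 as the methylene end.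

Both kinds of energy rest on the geometries computed at B3LYP-D3(BJ)/def2-SVP, and the harmonic frequencies are computed there too; the two barriers have the same kind of zero: the reactant at its lowest located minimum; every barrier below is computed at B3LYP-D3(BJ)/def2-SVP in the gas phase; no lower barrier is named where the two lie within 1.0 kcal/mol; 298.15 K and 1 atm, ideal gas, are the conditions of the free energies.

For the phenoxy member the barrier in electronic energy is 24.0 kcal/mol, for the 3-cyanophenyl member it is 27.1 kcal/mol, a gap of 3.1 kcal/mol with the phenoxy member as the lower.

The barriers in free energy are 23.1 kcal/mol for the phenoxy member and 26.4 kcal/mol for the 3-cyanophenyl member; the gap is 3.3 kcal/mol, and the lower barrier is the phenoxy member's.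

Going from electronic energy to free energy, the barrier of the phenoxy member moves by -0.9 kcal/mol, that of the 3-cyanophenyl member by -0.7 kcal/mol; the gap, the 3-cyanophenyl member's barrier less the phenoxy member's, goes from +3.1 kcal/mol to +3.3 kcal/mol: a move of 0.2 kcal/mol.

Across 79 counted pairs of 54 reactions in this class, the sizes of the moves have these medians: 1.0 kcal/mol for a barrier, 0.5 kcal/mol for a gap; for eight of ten gaps the move is 1.0 kcal/mol or less; the order that is called in electronic energy, in 64 pairs, stands in free energy in 62, is turned round in none and is too close to call in 2; this pair is one of those counted.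

Where a further pair of the class comes in, the gap in free energy is estimated as the gap in electronic energy, plus or minus 1.0 kcal/mol in eight cases of ten; against a gap's 0.5 kcal/mol, a barrier's own median move is 1.0 kcal/mol: twice as much or more; none of these numbers says how accurate the harmonic treatment is.

Worked on this pair: a move of 0.2 kcal/mol, within the allowance of 1.0 kcal/mol; the pair's order holds: the phenoxy member has the lower barrier in electronic energy and in free energy.

How often such an estimate holds was counted on some computed cases of the class; for further cases it may hold less often.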